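Before any number, what do the drawn structures say? In `OC[C@@H:5]([O:7][CH:8]=[CH2:3])[CH:1]=[CH2:9]` the carbon C5 bears three things: a hydroxymethyl group, the oxygen O7 and the vinyl group made of C1 and C9. O7 in turn carries a second vinyl group, C8 and C3. Nothing but hydrogen sits on the two methylene ends C3 and C9. The product `OC/[CH:5]=[CH:1]\[CH2:9][CH2:3][CH:8]=[O:7]` is an open chain with an aldehyde at one end and the hydroxymethyl group at the other.

Which bonds have to change to get from one to the other? C3-C9 forms and O7-C5 breaks. C8-O7 rises to a double bond, and so does C5-C1. C3-C8 drops to a single bond, and C1-C9 likewise. What shape does the saddle point take? There the reacting atoms form a ring of six atoms, in a chair.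

How high is that saddle point, and counted from where? A sceptic wants the convention settled beforehand: energies are given in electronic energy at B3LYP-D3(BJ)/def2-SVP in the gas phase, unless something else is named, and a barrier is counted from the reactant at its lowest located minimum. With that fixed, the optimised structures yield a 25.1 kcal/mol barrier in electronic energy above the reactant at its lowest located minimum at B3LYP-D3(BJ)/def2-SVP in the gas phase. What lies on the far side of it? The aldehyde comes with a reaction energy in electronic energy between the separate, relaxed molecules of the two sides at B3LYP-D3(BJ)/def2-SVP in the gas phase that comes to -18.1 kcal/mol.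

A barrier is a barrier at some level, and the geometries were found at this one alone. What do single points on the same optimised structures say? For the climb, the next level returns a 27.3 kcal/mol barrier in electronic energy above the reactant at its lowest located minimum at PBE0-D3(BJ)/def2-TZVP//B3LYP-D3(BJ)/def2-SVP in the gas phase. Set against the geometry's own level, in electronic energy in the gas phase, the change from B3LYP-D3(BJ)/def2-SVP to PBE0-D3(BJ)/def2-TZVP//B3LYP-D3(BJ)/def2-SVP raises the barrier, counted from the reactant at its lowest located minimum, by 2.2 kcal/mol. For the two sides of the step the single points leave a reaction energy in electronic energy between the separate, relaxed molecules of the two sides at PBE0-D3(BJ)/def2-TZVP//B3LYP-D3(BJ)/def2-SVP in the gas phase that comes to -18.1 kcal/mol.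

And the remaining level? Its single points put the saddle point at a 31.6 kcal/mol barrier in electronic energy above the reactant at its lowest located minimum at ωB97X-D/def2-TZVP//B3LYP-D3(BJ)/def2-SVP in the gas phase. Here, in electronic energy in the gas phase, the change from B3LYP-D3(BJ)/def2-SVP to ωB97X-D/def2-TZVP//B3LYP-D3(BJ)/def2-SVP raises the barrier, counted from the reactant at its lowest located minimum, by 6.5 kcal/mol. What of the energy between reactant and product? The aldehyde side is reached with a reaction energy in electronic energy between the separate, relaxed molecules of the two sides at ωB97X-D/def2-TZVP//B3LYP-D3(BJ)/def2-SVP in the gas phase that comes to -18.3 kcal/mol.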